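`C[C:9]1(C)[CH:6]=[CH:2][C:7]([N+](=O)[O-])=[CH:4][S:5]1`

What does the group on C7 do to the barrier of the ring opening `C[C:9]1(C)[CH:6]=[CH:2][C:7]([N+](=O)[O-])=[CH:4][S:5]1>>C[C:9](C)=[CH:6]/[CH:2]=[C:7](/[N+](=O)[O-])[CH:4]=[S:5]`, written for the nitro member, when the ethyl member `CC[C:7]1=[CH:4][S:5][C:9](C)(C)[CH:6]=[CH:2]1>>CC/[C:7]([CH:4]=[S:5])=[CH:2]/[CH:6]=[C:9](C)C` is set beside it?

The two reactants are `C[C:9]1(C)[CH:6]=[CH:2][C:7]([N+](=O)[O-])=[CH:4][S:5]1` and `CC[C:7]1=[CH:4][S:5][C:9](C)(C)[CH:6]=[CH:2]1`. In both, C9 carries two methyl groups and is bonded to S5 and C6 in the ring. C7 carries the varied group, nitro in one member and ethyl in the other. C7 is bonded to C2 and C4, and C4 is bonded to S5. The varied group therefore stands two bonds from S5, on neither atom of the breaking bond and next to neither. As drawn, S5-C9 breaks; S5-C4, C9-C6 and C2-C7 each rise to a double bond; C6-C2 and C7-C4 each drop to a single bond.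

The forecaster reasoned that the ethyl group would be a weak donor and a spectator. The forecaster argued that the nitro group would act as a strong acceptor, conjugated with the sulfur lone pair through C4 and C7. That pull should draw electron density from S5 and weaken S5-C9. The forecaster thought the nitro group would also be stabilised by the extended open chain more than by the ring. The forecaster expected the nitro member to open more easily than the ethyl member. It reasoned that the gap should be moderate, since the nitro group would be cross-conjugated and off the breaking atoms.

Unless something else is named, an energy here is an electronic energy at ωB97M-V/def2-TZVP on geometries from B3LYP-D3(BJ)/def2-SVP in the gas phase, and a barrier is counted from the reactant at its lowest located minimum. Concerning the order of the two members, the blind forecast that the nitro member would have the lower barrier holds: the barrier in electronic energy above the reactant at its lowest located minimum at ωB97M-V/def2-TZVP//B3LYP-D3(BJ)/def2-SVP in the gas phase for the ethyl member, 32.9 kcal/mol, is higher than that for the nitro member, 30.0 kcal/mol. The blind forecast of 3.0 kcal/mol for the gap by which the nitro member would lie below the other, both barriers taken in electronic energy above the reactant at its lowest located minimum at ωB97M-V/def2-TZVP//B3LYP-D3(BJ)/def2-SVP in the gas phase, came out 0.1 kcal/mol too large, which counts as a hit. Going from ethyl on C7 to nitro on C7, the barrier in electronic energy above the reactant at its lowest located minimum at ωB97M-V/def2-TZVP//B3LYP-D3(BJ)/def2-SVP in the gas phase of the nitro member lies 2.9 kcal/mol below that of the ethyl member.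

The transition states come next, and the breaking bond S5-C9 directs attention to its two atoms. By bond order is meant the Wiberg bond order in the IAO basis, by charge the IAO charge, at B3LYP-D3(BJ)/def2-SVP. On the sulfur end of that bond, the charge on S5 at the transition state of the ethyl member, -0.07 e, is more negative than that at the transition state of the nitro member, -0.04 e. On the carbon end, the charge on C9 at the transition state of the ethyl member, 0.12 e, is more negative than that at the transition state of the nitro member, 0.15 e. Along the path, the transition state is late in both members.

The step ends at the open-chain product, where the reaction energy in electronic energy between the reactant and the product, each at its lowest located minimum at ωB97M-V/def2-TZVP//B3LYP-D3(BJ)/def2-SVP in the gas phase for the ethyl member, 17.5 kcal/mol, is lower than that for the nitro member, 20.7 kcal/mol. At this level, the forecaster's guess that the nitro group would be stabilised more by the open chain than by the ring does not hold. Last comes the pair of barriers from the geometry method itself: the barrier in electronic energy above the reactant at its lowest located minimum at B3LYP-D3(BJ)/def2-SVP in the gas phase for the nitro member, 22.2 kcal/mol, is lower than that for the ethyl member, 24.5 kcal/mol.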